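Start with the drawing: `CC(C)(C)[CH:6]=[N+:4]=[N-:3].N#CC[C:5]#[CH:7]>>CC(C)(C)[C@@H:6]1[N:4]=[N:3][C:5](CC#N)=[CH:7]1`. The diazo compound `CC(C)(C)[CH:6]=[N+:4]=[N-:3]` carries a tert-butyl group on C6, and its terminal nitrogen N3 is the other reacting end. The alkyne brings C5 and C7, and C7 bears only a hydrogen. The new bonds are C6-C7 and N3-C5. The product `CC(C)(C)[C@H]1C=C(CC#N)N=N1` is a five-membered ring holding two adjacent nitrogens.

The one change in this pair sits on C5, an atom that takes on a new bond, and the varied group hangs directly on it. In `[CH:7]#[C:5]CC#N` that group is cyanomethyl, with a methylene between the cyano group and C5. In `[CH:7]#[C:5]C(F)F` it is difluoromethyl, with two fluorines on the carbon bonded to C5. Both members carry the tert-butyl group on C6.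

From the structures the forecaster reasoned that this diazo compound would react more readily with a more electron-poor alkyne. It argued that the two fluorines would pull directly on the triple bond. It reasoned that the methylene would weaken the pull of the cyano group. The forecaster concluded that the difluoromethyl member would have the lower barrier, and it guessed a size for the gap between the two.

Unless something else is named, an energy here is an electronic energy at ωB97M-V/def2-TZVP on geometries from B3LYP-D3(BJ)/def2-SVP in the gas phase, and a barrier is counted from the separated molecules. On the order of the two members, the blind forecast that the difluoromethyl member would have the lower barrier holds: the barrier in electronic energy above the separated molecules at ωB97M-V/def2-TZVP//B3LYP-D3(BJ)/def2-SVP in the gas phase for the difluoromethyl member, 9.5 kcal/mol, is lower than that for the cyanomethyl member, 11.2 kcal/mol. The blind forecast of 1.2 kcal/mol for the gap by which the difluoromethyl member would lie below the other, both barriers taken in electronic energy above the separated molecules at ωB97M-V/def2-TZVP//B3LYP-D3(BJ)/def2-SVP in the gas phase, came out 0.5 kcal/mol too small, which counts as a hit. For the pair itself, the barrier in electronic energy above the separated molecules at ωB97M-V/def2-TZVP//B3LYP-D3(BJ)/def2-SVP in the gas phase of the cyanomethyl member lies 1.7 kcal/mol above that of the difluoromethyl member.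

Next come the transition states. In each member the reacting atoms form a ring of five atoms: C6, N4, N3, C5 and C7. The varied group stands on C5. The bond to ask about there is N3-C5, and then C6-C7 at the other alkyne carbon. By bond order is meant the Wiberg bond order in the IAO basis, at B3LYP-D3(BJ)/def2-SVP. The two members are about the same in the C6-C7 distance, the N3-C5 distance, the mean share of their change in bond order that the two forming bonds have made and the synchronicity, all at the transition state. The transition state is early in both members.

The drawn product has C6-N4 as a single bond and C7-C5 as a double bond. At the product end of the step, the reaction energy in electronic energy between the separate, relaxed molecules of the two sides at ωB97M-V/def2-TZVP//B3LYP-D3(BJ)/def2-SVP in the gas phase for the difluoromethyl member, -63.2 kcal/mol, and that for the cyanomethyl member, -63.4 kcal/mol, are about the same. On the geometry level alone, the barrier in electronic energy above the separated molecules at B3LYP-D3(BJ)/def2-SVP in the gas phase for the cyanomethyl member, 7.7 kcal/mol, is higher than that for the difluoromethyl member, 6.3 kcal/mol.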